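`FC(F)(F)[C:5]#[N+:6][O-:1].O=C1C=C(Cl)C(=O)[CH:3]=[CH:9]1`

Two bonds have to be made in this reaction, and both are new: C5-C9 forms between the carbon of the three-atom chain and one alkene carbon of the ring, and O1-C3 forms between the oxygen at the end of that chain and the other alkene carbon. No bond breaks outright. C5-N6, drawn as a triple bond in the reactant, drops to a double bond, and C9-C3, drawn as a ring double bond, drops to a single bond.

The chain belongs to trifluoroacetonitrile oxide, `FC(F)(F)[C:5]#[N+:6][O-:1]`. Its carbon, C5, carries the trifluoromethyl group and is bonded to N6, which bears the formal positive charge; O1, at the other end, bears the formal negative charge. The second reactant, `O=C1C=C(Cl)C(=O)[CH:3]=[CH:9]1`, is a chlorobenzoquinone: a six-membered carbon ring with two carbonyl groups and two carbon-carbon double bonds. C3 and C9 each carry one hydrogen, and each is bonded to a carbonyl carbon. The chlorine sits on neither of them. It stands on the other ring double bond, on the carbon bonded to the same carbonyl carbon as C3.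

The product is `O=C1C=C(Cl)C(=O)[C@H:3]2[O:1][N:6]=[C:5](C(F)(F)F)[C@@H:9]12`, a bicyclic compound in which an isoxazoline ring of five atoms is fused to the six-membered carbon ring. The new ring runs through O1, N6, C5, C9 and C3, and the ring fusion lies at C3 and C9, each still with its hydrogen. C3 now carries the ring oxygen O1, and C9 carries C5. The trifluoromethyl group stays on C5, which is doubly bonded to N6 in the product. Both carbonyl groups remain in the six-membered ring, flanking the ring fusion, and the chlorine remains on the one ring double bond left there.

A card of this reaction's class is counted over 54 reactions that we have computed ourselves, each with a path that joins its two ends; each is, as drawn, a 1,3-dipolar cycloaddition of a nitrile oxide to an alkene; all of them pair a nitrile oxide with a doubly activated cyclic alkene; this reaction, of which the same holds, is not among them. The level is ωB97M-V/def2-TZVP//B3LYP-D3(BJ)/def2-SVP in the gas phase, the energies are electronic, and a barrier counts from the separated molecules. On the card the middle eight tenths of the barriers run from 5.1 kcal/mol to 12.6 kcal/mol, around a median of 7.4 kcal/mol: that median is the estimate for this reaction. The card's test on itself: each member is left out in turn and given the median of the others; the mean absolute error is 2.3 kcal/mol, and 56% of the estimates lie within two kcal/mol. Computed for this reaction itself, the barrier is 10.3 kcal/mol. This barrier lies inside the span in which eight of ten of the card's barriers lie. At 2.9 kcal/mol too low, the estimate's miss is larger than the card's mean error of 2.3 kcal/mol. At the saddle point, C5-C9: between 2.11 Å and 2.24 Å in eight of ten of the card's reactions, 2.16 Å in their median, which is the estimate, 2.15 Å in the calculation, 0.01 Å apart; O1-C3: between 2.20 Å and 2.38 Å in eight of ten of the card's reactions, 2.29 Å in their median, which is the estimate, 2.37 Å in the calculation, 0.08 Å apart. Which of the two forming bonds is the longer, the estimate has right: O1-C3. By how far its bonds have changed, this is an early transition state.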